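`[F:6][C:8][F:9].CCOC(C)(C)[C:2]#[CH:3]>>CCOC(C)(C)[C:2]1=[CH:3][C:8]1([F:6])[F:9]`

`[F:6][C:8][F:9].CC(C)(c1ccccc1)[C:2]#[CH:3]>>CC(C)(c1ccccc1)[C:2]1=[CH:3][C:8]1([F:6])[F:9]`

As drawn, from left to right, either reaction is an addition of a singlet carbene to an alkyne (a cyclopropene forms).

The single change between the two structures is one group on the alkyne: the ethoxy member carries an ethoxy group, bound through its oxygen, at the place where the phenyl member carries a phenyl ring, bound through a ring carbon. In both members that group stands on a saturated carbon that also holds two methyl groups and is bonded to C2. The changed group is one atom removed from C2, which gains a bond, and it stands on no reacting atom. Each alkyne is terminal: C3 carries the hydrogen, and C2 is the inner carbon of the triple bond. The other reactant, the same in both members, is difluorocarbene, whose carbon C8 bears F6 and F9. Two bonds form, C8-C3 and C8-C2, so C8 becomes joined to both alkyne carbons. No bond breaks as drawn, and C3-C2 drops to a double bond. The products are cyclopropenes, each a ring of three carbons. In each, C8 is the saturated ring carbon with its two fluorine atoms, C3 and C2 are the doubly bonded pair, and the ethoxy or phenyl group stays on the carbon outside the ring.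

Gaps of 1.0 kcal/mol or less are left uncalled; both members' barriers are counted from the separated molecules; every barrier below is computed at B3LYP-D3(BJ)/def2-SVP in the gas phase; both kinds of energy rest on the geometries computed at B3LYP-D3(BJ)/def2-SVP, and the harmonic frequencies are computed there too; the free energies are for 298.15 K, each molecule taken as an ideal gas at 1 atm; from two separated molecules a barrier in free energy also counts the free motion that is lost when the two move as one at the saddle point, which the electronic energy leaves out. In electronic energy one finds a barrier of 4.9 kcal/mol for the ethoxy member and of 5.7 kcal/mol for the phenyl member; the gap, 0.8 kcal/mol, is too close to call. The barriers in free energy are 16.3 kcal/mol for the ethoxy member and 17.4 kcal/mol for the phenyl member; the gap is 1.1 kcal/mol, and the lower barrier is the ethoxy member's. From electronic energy to free energy the ethoxy member's barrier moves by +11.4 kcal/mol and the phenyl member's by +11.7 kcal/mol; the phenyl member's barrier less the ethoxy member's makes a gap of +0.8 kcal/mol before the change and of +1.1 kcal/mol after, a move of 0.3 kcal/mol. Across 79 counted pairs of 36 reactions in this class, a gap moves by 0.2 kcal/mol in the median where a barrier moves by 11.8 kcal/mol (sizes alone), and by 0.5 kcal/mol or less in eight pairs of ten; the order that is called in electronic energy, in 33 pairs, stands in free energy in 30, is turned round in none and is too close to call in 3; this pair is among those counted. Should a further pair of this class come up, the gap in free energy is usually found within 0.5 kcal/mol of the gap in electronic energy; a barrier by itself moves by 11.8 kcal/mol in the median, at least twice as far as a gap (0.2 kcal/mol); how true the harmonic treatment is lies outside these numbers. This pair's own move of the gap, 0.3 kcal/mol, lies within the 0.5 kcal/mol that covers eight cases of ten; and an order that cannot be called in electronic energy is called in free energy: the lower barrier is the ethoxy member's.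

How often such an estimate holds was counted on some computed cases of the class; for further cases it may hold less often.

Outside that comparison, on the same geometries, the more reliable ωB97M-V/def2-TZVP gives electronic barriers of 11.9 kcal/mol for the ethoxy member and 12.2 kcal/mol for the phenyl member.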